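Reading the drawing first: `C[C@H](c1ccoc1)[CH:4]=[O+:5][BH3-:1]>>C[C@H](c1ccoc1)[CH2:4][O:5][BH2:1]`. C4 is a formyl carbon, with one hydrogen of its own and a double bond to O5. Its other neighbour is a saturated carbon, a stereocentre, carrying a methyl group, a hydrogen and a furan ring. That ring has five atoms, one of them oxygen, and it is attached through a ring carbon not bonded to the ring oxygen. O5 carries a formal positive charge and a bond to B1. B1 is boron with a formal negative charge and three hydrogens, H1 among them. Note for later: the whole reactant is one molecule, an aldehyde holding borane on its carbonyl oxygen, with no second molecule coming in. In this step H1 moves from boron to carbon: B1-H1 breaks, H1-C4 forms, and C4-O5 drops to a single bond. What is new in the product: C4 now bears two hydrogens, B1 is left with two, and neither O5 nor B1 has a formal charge.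

37 reactions that we have computed ourselves make up a card (the numbers of one class's reactions, counted together) of this reaction's class: each is, as drawn, a hydride shift from boron to carbon in the Lewis adduct of a borane and a carbonyl compound; these reactions all start from the adduct of an aldehyde whose formyl group stands on a saturated carbon, and borane or dimethylborane, and have their barrier counted from that adduct, not from the free reactants. Energies are electronic energies at ωB97M-V/def2-TZVP//B3LYP-D3(BJ)/def2-SVP in the gas phase; a barrier counts from the minimum at the reactant end of the path. On the card the middle eight tenths of the barriers run from 11.0 kcal/mol to 14.1 kcal/mol, around a median of 13.3 kcal/mol. As an estimate for a member left out, the median of the others has a mean absolute error of 0.9 kcal/mol; for 86% of the members it lies within two kcal/mol. For this reaction the estimate, the median of the other members, is 13.3 kcal/mol. The calculation on this reaction itself puts the barrier at 13.9 kcal/mol. Against the card's middle eight tenths this barrier lies inside the span. At 0.6 kcal/mol too low, the estimate's miss is smaller than the card's mean error of 0.9 kcal/mol. At the saddle point, H1-C4 measures 1.94 Å to 2.12 Å in eight of ten of the card's reactions, 2.07 Å by the card's estimate and 2.10 Å in the calculation; B1-H1 measures 1.24 Å to 1.26 Å in eight of ten of the card's reactions, 1.24 Å by the card's estimate and 1.24 Å in the calculation.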